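Start with what sits on the reacting atoms in `O=[C:6]=[CH:8]Br.N#Cc1cccc([CH:3]=[O:9])c1>>N#Cc1cccc([C@@H:3]2[C@H:8](Br)[C:6](=O)[O:9]2)c1`. On the left, C8 carries a bromine and a hydrogen and is doubly bonded to C6, and C6 carries the ketene oxygen. C3 is the aldehyde carbon, bonded to O9 and to a benzene ring, and that ring holds a cyano group in the meta position. The step drawn here, read from left to right, is a [2+2] cycloaddition of a ketene with a carbonyl compound to a beta-lactone. The two bonds that form are C8-C3 and C6-O9. C8-C6 drops to a single bond, and C3-O9 drops to a single bond too. The product holds a ring of four atoms.

The forecaster reasoned that the cyano group would make C3 easier to attack and O9 a weaker attacker; it judged that the two effects would roughly cancel. The forecaster assumed that these partners with no Lewis acid would react under heat but not quickly. It thought that the two new bonds should outweigh the cost of the ring, so the step should release energy. It argued that the small ring and the lost conjugation of the aldehyde with the arene would limit that gain.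

To put numbers on this, what follows is electronic energy at ωB97M-V/def2-TZVP on geometries from B3LYP-D3(BJ)/def2-SVP in the gas phase wherever nothing else is named, with each barrier counted from the separated molecules. The calculation gives a 20.4 kcal/mol barrier in electronic energy above the separated molecules at ωB97M-V/def2-TZVP//B3LYP-D3(BJ)/def2-SVP in the gas phase. On the height of that climb, the blind forecast of 27.0 kcal/mol for the barrier in electronic energy above the separated molecules at ωB97M-V/def2-TZVP//B3LYP-D3(BJ)/def2-SVP in the gas phase came out 6.6 kcal/mol too high.

The path also has a minimum at its reactant end, and the calculation reports a 25.3 kcal/mol barrier in electronic energy above the complex of the two partners at ωB97M-V/def2-TZVP//B3LYP-D3(BJ)/def2-SVP in the gas phase. Counted from the complex of the two partners the barrier in electronic energy at B3LYP-D3(BJ)/def2-SVP in the gas phase is 6.8 kcal/mol higher than counted from the separated molecules. Keep basis-set superposition in mind: with a double-zeta basis, partners that sit close use each other's basis functions, so the complex and the saddle point both come out a few kcal/mol too low relative to the separated molecules.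

Now keep the geometries and change the method. On the geometries optimised at B3LYP-D3(BJ)/def2-SVP, the saddle point's and those of the minima on both sides, the barrier in electronic energy above the separated molecules in the gas phase comes to 14.5 kcal/mol at B3LYP-D3(BJ)/def2-SVP, 13.0 kcal/mol at B3LYP-D3(BJ)/6-31G(d), 20.7 kcal/mol at M06-2X/def2-TZVP, 12.9 kcal/mol at PBE0-D3(BJ)/def2-SVP and 20.4 kcal/mol at ωB97M-V/def2-TZVP. Each method can also be set against the one that made the geometries. A change of basis set comes next, and in electronic energy in the gas phase, the change from B3LYP-D3(BJ)/def2-SVP to B3LYP-D3(BJ)/6-31G(d)//B3LYP-D3(BJ)/def2-SVP lowers the barrier, counted from the separated molecules, by 1.5 kcal/mol. With the functional changed as well, in electronic energy in the gas phase, the change from B3LYP-D3(BJ)/def2-SVP to M06-2X/def2-TZVP//B3LYP-D3(BJ)/def2-SVP raises the barrier, counted from the separated molecules, by 6.2 kcal/mol. The third change keeps the basis set, and in electronic energy in the gas phase, the change from B3LYP-D3(BJ)/def2-SVP to PBE0-D3(BJ)/def2-SVP//B3LYP-D3(BJ)/def2-SVP lowers the barrier, counted from the separated molecules, by 1.6 kcal/mol.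

Last comes the surrounding medium, with two solvents and two models for each. For the first solvent, going from the gas phase to a conductor-like polarizable continuum model of acetonitrile at B3LYP-D3(BJ)/def2-SVP, in electronic energy, moves the barrier, counted from the separated molecules, by 0.1 kcal/mol, which counts as about the same, and going from the gas phase to the SMD (solvation model based on density) continuum model of acetonitrile at B3LYP-D3(BJ)/def2-SVP, in electronic energy, moves the barrier, counted from the separated molecules, by 0.8 kcal/mol, which counts as about the same. For the second solvent, going from the gas phase to a conductor-like polarizable continuum model of toluene at B3LYP-D3(BJ)/def2-SVP, in electronic energy, moves the barrier, counted from the separated molecules, by 0.2 kcal/mol, which counts as about the same, and going from the gas phase to the SMD (solvation model based on density) continuum model of toluene at B3LYP-D3(BJ)/def2-SVP, in electronic energy, moves the barrier, counted from the separated molecules, by 0.0 kcal/mol, which counts as about the same.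

That leaves the product. The step has a reaction energy of -24.8 kcal/mol in electronic energy between the minima at the two ends of the path at B3LYP-D3(BJ)/def2-SVP in the gas phase. The calculation adds a reaction energy of -28.3 kcal/mol in electronic energy between the minima at the two ends of the path at ωB97M-V/def2-TZVP//B3LYP-D3(BJ)/def2-SVP in the gas phase. It also holds a reaction energy of -33.2 kcal/mol in electronic energy between the separate, relaxed molecules of the two sides at ωB97M-V/def2-TZVP//B3LYP-D3(BJ)/def2-SVP in the gas phase. The blind forecast of -18.0 kcal/mol for the reaction energy in electronic energy between the separate, relaxed molecules of the two sides at ωB97M-V/def2-TZVP//B3LYP-D3(BJ)/def2-SVP in the gas phase came out 15.2 kcal/mol too high.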